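I start with the drawing. The diene is `N#C[C:1]([CH:6]=[CH2:2])=[CH2:9]`. A cyano group sits on C1, an inner carbon of the diene. C2 and C9 are its two methylene ends. The other molecule is `C[C:8]([N+](=O)[O-])=[CH2:5]`. Its C8 bears a nitro group and a methyl group. C5 is a plain methylene end.

Now the bonds. C2-C5 forms. C9-C8 forms. That closes a ring, and the reacting atoms make a ring of six at the transition state, in the endo shape. C6-C1 rises to a double bond. C2-C6 drops to a single bond. C1-C9 drops to a single bond. C5-C8 drops to a single bond. The product is `C[C@@:8]1([N+](=O)[O-])[CH2:5][CH2:2][CH:6]=[C:1](C#N)[CH2:9]1`, with C8 as a carbon bearing four carbon or nitrogen neighbours.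

How high should the climb be? The forecaster reasoned that both partners are made electron-poor by their groups. It reasoned that such a pair would lack the complementary polarization that helps a cycloaddition along. The forecaster thought that the two groups on C8 would add repulsion against the diene and its cyano group. The barrier was therefore expected to lie somewhat above that of a typical activated case.

And the energy released? The forecaster argued that two pi bonds would be traded for two sigma bonds, and that the cyano group would stay conjugated with the remaining double bond. It expected the quaternary carbon to take a little of this back.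

I need a convention before any energy: barriers are counted from the separated molecules; unless something else is named they are given in electronic energy, in the gas phase, at ωB97M-V/def2-TZVP//B3LYP-D3(BJ)/def2-SVP. In the calculation the saddle point shows a barrier of 18.6 kcal/mol in electronic energy above the separated molecules at ωB97M-V/def2-TZVP//B3LYP-D3(BJ)/def2-SVP in the gas phase. On the climb, the blind forecast of 22.0 kcal/mol for the barrier in electronic energy above the separated molecules at ωB97M-V/def2-TZVP//B3LYP-D3(BJ)/def2-SVP in the gas phase was 3.4 kcal/mol too high. For the whole step I find a reaction energy in electronic energy between the separate, relaxed molecules of the two sides at ωB97M-V/def2-TZVP//B3LYP-D3(BJ)/def2-SVP in the gas phase that comes to -50.8 kcal/mol. The blind forecast of -38.0 kcal/mol for the reaction energy in electronic energy between the separate, relaxed molecules of the two sides at ωB97M-V/def2-TZVP//B3LYP-D3(BJ)/def2-SVP in the gas phase was 12.8 kcal/mol too high.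

One saddle point, several levels. Side by side, on the geometries optimised at B3LYP-D3(BJ)/def2-SVP, the saddle point's and those of the minima on both sides, the barrier in electronic energy above the separated molecules in the gas phase comes to 11.2 kcal/mol at B3LYP-D3(BJ)/def2-SVP, 21.4 kcal/mol at B3LYP/6-31G(d), 15.6 kcal/mol at B3LYP-D3(BJ)/def2-TZVP, 17.9 kcal/mol at ωB97X-D/6-311+G(d,p) and 18.6 kcal/mol at ωB97M-V/def2-TZVP. Now the shifts, one at a time. With the other basis alone, going from B3LYP-D3(BJ)/def2-SVP to B3LYP-D3(BJ)/def2-TZVP//B3LYP-D3(BJ)/def2-SVP, in electronic energy in the gas phase, raises the barrier, counted from the separated molecules, by 4.4 kcal/mol. Next, going from B3LYP-D3(BJ)/def2-SVP to ωB97X-D/6-311+G(d,p)//B3LYP-D3(BJ)/def2-SVP, in electronic energy in the gas phase, raises the barrier, counted from the separated molecules, by 6.7 kcal/mol. Finally, going from B3LYP-D3(BJ)/def2-SVP to B3LYP/6-31G(d)//B3LYP-D3(BJ)/def2-SVP, in electronic energy in the gas phase, raises the barrier, counted from the separated molecules, by 10.2 kcal/mol.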